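Groups on the reacting atoms, straight off the drawing: `CC(=O)O[C@@:7]1(C)[C:6](=O)[CH:4]=[C:8]1C>>CC(=O)O/[C:7](C)=[C:8](\C)[CH:4]=[C:6]=O`. C7 carries an acetoxy group, attached through its ester oxygen, and a methyl group, and as drawn it is a stereocentre. C6 beside it is a ketone carbon. C4 bears one hydrogen, and C8 bears a methyl group. As drawn, from left to right, this step is an electrocyclic ring opening of a cyclobutenone to a vinylketene.

The reactant is a four-membered all-carbon ring: C7 is bonded to C6 and to C8, C6 is bonded to C4, and the ring's one carbon-carbon double bond joins C4 and C8. The ketone carbon and the oxygen-bearing carbon are therefore neighbours in the ring. The acetoxy group stays attached to C7 throughout, and its own carbonyl takes no part in the bonds that change.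

All four ring bonds change. C6-C7 breaks, and it is the one bond lost; no new sigma bond appears as drawn, so the ring opens to a chain. C4-C8 drops to a single bond. C6-C4 rises to a double bond. C8-C7 rises to a double bond. C6 now holds two double bonds, to C4 and to its oxygen, and that is the ketene end of the chain. C4 keeps its hydrogen. The stereocentre at C7 is gone, and C7 is now an alkene carbon. The new alkene has a defined geometry as drawn, with the acetoxy group on C7 and the methyl group on C8 on the same side.

Both barriers are electronic energies in the gas phase, counted from the reactant at its lowest located minimum, on geometries from B3LYP-D3(BJ)/def2-SVP. At M06-2X/def2-TZVP this step's barrier is 28.2 kcal/mol, at ωB97M-V/def2-TZVP 29.2 kcal/mol: a move by +1.0 kcal/mol. The 578 steps of its class computed alike show +0.8 kcal/mol in the median for that change, eight of ten between +0.4 kcal/mol and +1.2 kcal/mol: this step lies inside that span. Add the class's median to a barrier at M06-2X/def2-TZVP: in eight of ten or more of these steps the sum lay within 0.4 kcal/mol of the barrier at ωB97M-V/def2-TZVP; on a next step of the class allow for as much. Held against this step: the sum, 29.0 kcal/mol, lies 0.2 kcal/mol from the barrier at ωB97M-V/def2-TZVP, 29.2 kcal/mol: inside the allowance.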